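Bonds to make and break in `C[N+:4](=[CH2:6])[C-:8](C(F)(F)F)[C:5](C1OCCO1)=[O:9]>>C[N:4]1[CH2:6][O:9][C:5](C2OCCO2)=[C:8]1C(F)(F)F`: C6-O9 forms, and no drawn bond breaks. As drawn, from left to right, this step is a ring closure of an acyl azomethine ylide to a 4-oxazoline.

In the drawing, N4-C6 drops to a single bond, C5-O9 drops to a single bond and C8-C5 rises to a double bond. Neighbours to keep in mind: N4 carries the positive charge and a methyl group, C6 is the methylene end, C8 carries the negative charge and the trifluoromethyl group, and C5 carries the ring with two oxygens. The new ring in the product is five-membered.

Open questions for later me: how long is C6-O9 at the saddle point, how far has its bond order moved, where do the other drawn bonds stand by then, and what happens to the charge at each end of the new bond? After that: how high is the climb, and where does the step end?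

The optimised saddle point has C6-O9 at 2.04 Å at the transition state, and the closed ring has C6-O9 at 1.45 Å at the product end of the path. Convention for the next lines: the bond orders are of Wiberg's kind, in the IAO basis and the charges are IAO charges, at B3LYP-D3(BJ)/def2-SVP. C6-O9 has covered 32% of the way to its product bond order at the transition state. For the other drawn bonds, the saddle point has a bond order of 1.45 for N4-C6, a bond order of 1.42 for C5-O9 and a bond order of 1.42 for C8-C5. This is an early transition state. The path has a single stage.

Now the two ends of the new bond. The carbon end starts from -0.17 e on C6 at the reactant end of the path and reaches -0.03 e on C6 at the transition state. The oxygen end starts from -0.49 e on O9 at the reactant end of the path and reaches -0.46 e on O9 at the transition state.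

Now the height. Convention for energies: unless the sentence names something else, read every energy as free energy (harmonic, 1 M) at ωB97M-V/def2-TZVP on geometries from B3LYP-D3(BJ)/def2-SVP in the gas phase and every barrier as measured from the reactant at its lowest located minimum. The calculation gives a 1.8 kcal/mol barrier in free energy (harmonic, 1 M) above the reactant at its lowest located minimum at ωB97M-V/def2-TZVP//B3LYP-D3(BJ)/def2-SVP in the gas phase. Past the saddle point comes a reaction energy of -14.0 kcal/mol in free energy (harmonic, 1 M) between the reactant and the product, each at its lowest located minimum at ωB97M-V/def2-TZVP//B3LYP-D3(BJ)/def2-SVP in the gas phase.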